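`O=c1o[cH:6][cH:7][cH:8][c:9]1C(F)(F)F.FC(F)[C:1]#[CH:5]>>O=C1O[C@H:6]2[CH:7]=[CH:8][C@:9]1(C(F)(F)F)[CH:5]=[C:1]2C(F)F`

`C[Si](C)(C)[c:9]1c(=O)o[cH:6][cH:7][cH:8]1.FC(F)[C:1]#[CH:5]>>C[Si](C)(C)[C@:9]12C(=O)O[C@H:6]([CH:7]=[CH:8]1)[C:1](C(F)F)=[CH:5]2`

Taken from left to right as drawn, the one reaction is a Diels-Alder reaction of a 2-pyrone with an alkyne and so is the other.

The trifluoromethyl member and the trimethylsilyl member start from the same alkyne, `[CH:5]#[C:1]C(F)F`, with a difluoromethyl group on C1 and a hydrogen on C5. They also share the pyrone skeleton, a ring running from the carbonyl carbon through the ring oxygen to C6, C7, C8 and C9. The left-hand side of each member is these two molecules, and the right-hand side is one molecule, a bridged bicyclic lactone. The right-hand side has two new bonds, the same in both members: C9-C5 forms and C6-C1 forms. No link between two atoms is gone outright. What is gone is multiple bonding: C5-C1 drops from a triple to a double bond, C9-C8 drops to a single bond and C7-C6 drops to a single bond, while C8-C7 rises to a double bond. The carbonyl carbon and the ring oxygen now form a bridge between C9 and C6.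

The one change from member to member is the group on C9. In the trifluoromethyl member it is a carbon bearing three fluorines; in the trimethylsilyl member it is a silicon bearing three methyl groups. On the left-hand side this group is on C9, a pyrone ring carbon next to the carbonyl carbon and C8. On the right-hand side it is still on C9, now a bridgehead and one end of the new bond C9-C5, so on each side it stands directly on an atom whose bonds change.

One definition serves both members: right-hand side less left-hand side, taken between the separate, relaxed molecules of the two sides; two reaction energies within 1.0 kcal/mol of each other are too close to call; otherwise the more negative one is named as the lower; the reaction energies compared come from the single level B3LYP-D3(BJ)/def2-SVP, for the gas phase; the same structures, optimised at B3LYP-D3(BJ)/def2-SVP, are used for both kinds of energy, and the harmonic frequencies come from that level; the conditions behind a free energy are an ideal gas at 1 atm for each molecule, and 298.15 K; where two molecules become one, the free motion of two is traded for vibration in one, and the entropy so lost puts the reaction energy in free energy above the electronic one.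

In electronic energy the reaction energy of the trifluoromethyl member is -42.7 kcal/mol and that of the trimethylsilyl member -39.4 kcal/mol, so that the trifluoromethyl member lies 3.3 kcal/mol lower.

In free energy, -24.8 kcal/mol is computed as the reaction energy of the trifluoromethyl member, -21.8 kcal/mol as that of the trimethylsilyl member, so that the trifluoromethyl member lies 3.0 kcal/mol lower.

The trimethylsilyl member's reaction energy less the trifluoromethyl member's equals the energy of an exchange on paper, in which the trimethylsilyl member's reaction runs forwards and the trifluoromethyl member's backwards.

From electronic energy to free energy, +17.9 kcal/mol is the shift of the trifluoromethyl member's reaction energy and +17.6 kcal/mol that of the trimethylsilyl member's; that takes the difference from +3.3 kcal/mol to +3.0 kcal/mol: a change of 0.3 kcal/mol.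

Within the class (533 counted pairs from 315 reactions), the median shift of a reaction energy is 17.9 kcal/mol in size, the median change of a difference 0.6 kcal/mol; eight in ten differences change by 1.9 kcal/mol or less; a lower member is named in electronic energy in 414 pairs; in free energy that member stays lower in 359, gives way in 2, and the call is too close in 53; this pair is part of that count.

On a further pair from this class, estimate the difference in free energy by the one in electronic energy; eight times out of ten the two lie within 1.9 kcal/mol; in 359 of the 414 ranked pairs the lower member stays the same; one reaction energy alone shifts by 17.9 kcal/mol in the median, at least double the 0.6 kcal/mol of a difference; the accuracy of the harmonic treatment is not what these counts test.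

The rule, applied to this pair, misses by 0.3 kcal/mol, within the 1.9 kcal/mol allowed; in electronic energy as in free energy, the lower reaction energy belongs to the trifluoromethyl member.

How often such an estimate holds was counted on some computed cases of the class; for further cases it may hold less often.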